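Bonds to make and break in `[CH2:2]=[O+:8][O-:7].O=C1CC[CH:4]=[C:9]1Br>>O=C1CC[C@@H:4]2[O:7][O:8][CH2:2][C@:9]12Br`: C2-C9 forms, O7-C4 forms, C2-O8 drops to a single bond, and C9-C4 drops to a single bond.

The step drawn here, read from left to right, is a 1,3-dipolar cycloaddition of a carbonyl oxide to an alkene.

The carbonyl oxide is a three-atom chain. C2 is a methylene end, doubly bonded to O8, which carries the formal plus charge; O7 is the terminal oxygen and carries the formal minus charge. The alkene partner is a bromocyclopentenone: one five-membered carbocycle holding a ketone and a ring double bond. C9 is the alkene carbon that carries the bromine and is bonded to the ketone carbon; C4 is the alkene carbon that carries one hydrogen and is bonded to a ring methylene.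

The product is a neutral bicycle: two five-membered rings sharing one carbon-carbon bond, one being the old carbocycle with its ketone, the other a new ring holding two adjacent oxygens. In that new ring, C2 is a methylene linking O8 to C9, and O7 is bonded to C4. C9 now bears the bromine, the ketone carbon, C4 and C2; C4 bears O7, its hydrogen, C9 and the ring methylene. The drawing fixes the configuration at both C4 and C9.

By reaction energy is meant the difference between the separate, relaxed molecules of the two sides; the comparison is of electronic energies in the gas phase; the geometries come from B3LYP-D3(BJ)/def2-SVP and stay the same at both levels. At B3LYP/def2-SVP this step's reaction energy is -57.2 kcal/mol; at B3LYP-D3(BJ)/def2-SVP it is -63.7 kcal/mol; that is a shift of -6.5 kcal/mol. Over 241 counted steps of this class, the shift has a median of -5.2 kcal/mol, eight of ten from -6.5 kcal/mol to -4.5 kcal/mol; among those counted, this step lies at the lower end of that span. With a further step of this class in hand, take 5.2 kcal/mol off its reaction energy at B3LYP/def2-SVP to estimate the one at B3LYP-D3(BJ)/def2-SVP; 1.3 kcal/mol is the margin, as far as that span reaches from the median; the margin is on the shift between the two levels alone, not on how accurate either level is. Worked on this step, -57.2 kcal/mol less 5.2 kcal/mol makes -62.4 kcal/mol; at B3LYP-D3(BJ)/def2-SVP the calculation gives -63.7 kcal/mol; the difference, 1.3 kcal/mol, is inside the margin.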